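In `COC[C:4]#[N+:2][CH2-:5].FC(F)(F)[C:7]#[N:8]>>COC[C:4]1=[N:2][CH2:5][N:8]=[C:7]1C(F)(F)F` the bonds to make are C4-C7 and C5-N8. I see none drawn as breaking. C7-N8 is drawn triple in the partner and double in the ring, and N2-C4 likewise goes from triple to double. I note that and move on. The ring in the drawn product has five atoms, two of them nitrogen.

Now the molecule common to all four members: `COC[C:4]#[N+:2][CH2-:5]`. C4 carries the methoxymethyl group. N2 has the formal plus charge. C5, the methylene end, has the formal minus. So C4 and C5 are the two ends that reach the partner, with N2 between them.

What varies? Only the group on C7, the carbon of the cyano group that ends up bonded to C4. I write the four partners down: `[N:8]#[C:7]C(F)(F)F` for trifluoromethyl, `[N:8]#[C:7]c1cc(F)cc(F)c1` for 3,5-difluorophenyl, `[N:8]#[C:7]c1ncco1` for oxazol-2-yl and `CCC[C:7]#[N:8]` for propyl. Each group sits directly on C7, one bond from a reacting atom. I sort them by the atom bound to C7. In the trifluoromethyl and propyl members that atom is a saturated carbon. In the 3,5-difluorophenyl and oxazol-2-yl members it is a ring carbon. I sort a second way too. Fluorine stands in the trifluoromethyl and 3,5-difluorophenyl groups and in neither of the others. The ring closes the same way in all four: C4 to C7, C5 to N8.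

How high is the climb for each partner? What else moves with it? I take those one at a time. I fix the convention now: unless the sentence names something else, read every energy as electronic energy at ωB97M-V/def2-TZVP on geometries from B3LYP-D3(BJ)/def2-SVP in the gas phase and every barrier as measured from the separated molecules. In rising order of the barrier in electronic energy above the separated molecules at ωB97M-V/def2-TZVP//B3LYP-D3(BJ)/def2-SVP in the gas phase: the trifluoromethyl member, -1.4 kcal/mol; the oxazol-2-yl member, 1.9 kcal/mol; the 3,5-difluorophenyl member, 7.6 kcal/mol; the propyl member, 10.0 kcal/mol. That leaves a range of 11.4 kcal/mol between the lowest and the highest value of the barrier in electronic energy above the separated molecules at ωB97M-V/def2-TZVP//B3LYP-D3(BJ)/def2-SVP in the gas phase in the series.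

I try one quantity next, the energy of closing each ring. Computed for the same four, in rising order of the reaction energy in electronic energy between the separate, relaxed molecules of the two sides at ωB97M-V/def2-TZVP//B3LYP-D3(BJ)/def2-SVP in the gas phase: the trifluoromethyl member, -73.7 kcal/mol; the oxazol-2-yl member, -70.3 kcal/mol; the 3,5-difluorophenyl member, -66.4 kcal/mol; the propyl member, -62.7 kcal/mol.

Does the reaction energy go along with the barrier here?

Among the four members, the reaction energy between the separate, relaxed molecules of the two sides rises with the barrier in electronic energy above the separated molecules at ωB97M-V/def2-TZVP//B3LYP-D3(BJ)/def2-SVP in the gas phase.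

Now I look at the transition state itself. The transition state is early in all four members. How far has each new bond come? By bond order is meant the Wiberg bond order in the IAO basis, at B3LYP-D3(BJ)/def2-SVP. On the trifluoromethyl partner, C4-C7 has covered 22% of the way to its product bond order at the transition state of the trifluoromethyl member, and C5-N8 has covered 12% of the way to its product bond order. With the oxazol-2-yl group on C7, C4-C7 has covered 26% of the way to its product bond order at the transition state of the oxazol-2-yl member, and C5-N8 has covered 16% of the way to its product bond order. I go on to the ring-bearing partner with fluorine, where C4-C7 has covered 27% of the way to its product bond order at the transition state of the 3,5-difluorophenyl member, and C5-N8 has covered 21% of the way to its product bond order. For the propyl member, C4-C7 has covered 28% of the way to its product bond order at the transition state of the propyl member, and C5-N8 has covered 22% of the way to its product bond order.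

Now the distances. The optimised saddle points have C4-C7 at 2.20 Å at the transition state of the trifluoromethyl member and C4-C7 at 2.22 Å at the transition state of the oxazol-2-yl member. The remaining two have C4-C7 at 2.24 Å at the transition state of the 3,5-difluorophenyl member and C4-C7 at 2.23 Å at the transition state of the propyl member. I turn to the other new bond, C5-N8. In rising order of the length of C5-N8 at the transition state: the propyl member, 2.37 Å, and the 3,5-difluorophenyl member, 2.39 Å, about the same; the oxazol-2-yl member, 2.60 Å; the trifluoromethyl member, 2.67 Å.

Does the C5-N8 distance at the transition state go along with the barrier?

Among the four members, in every pair that differs in both, the lower barrier in electronic energy above the separated molecules at ωB97M-V/def2-TZVP//B3LYP-D3(BJ)/def2-SVP in the gas phase goes with the longer C5-N8 distance at the transition state; in one further pair the barrier differs though that distance does not.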